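Barrier bookkeeping, notes for later me.

The drawing: `N#Cc1c(cccc1)-c1cccc(-c2cnc3n2[n:1]cc(n3)C)c1.[CH3:2][Br:3]>>c1cc(c(cc1)C#N)-c1cccc(-c2cnc3nc(c[n+:1](n23)[CH3:2])C)c1.[Br-:3]`. N1 is a ring nitrogen of the fused bicycle with two ring neighbours: a ring carbon carrying one hydrogen, and the bridgehead nitrogen. Next along from that ring carbon comes the carbon with the methyl group. Next along from the bridgehead nitrogen comes the carbon with the aryl substituent, a benzene ring that carries a second benzene ring, and that second ring bears the cyano group. C2 is a methyl carbon with three hydrogens and Br3 on it. In the product N1 has a formal positive charge and bromide stands alone. N1-C2 forms and C2-Br3 breaks.

The step is an SN2 attack on an alkyl halide by the ring nitrogen of a pyridine-type ring.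

How high is the saddle point? And which of several correct numbers does "the barrier" mean: in which kind of energy, and counted from what?

Convention for these notes: energies are gas-phase electronic energy, measured from the isolated molecules, unless said otherwise. The neural network potential OrbMol v2 gave structures and energies.

The calculation gives this step a 34.5 kcal/mol barrier in electronic energy above the isolated molecules. One initial conformer lies behind the barrier.

Next, the kind of energy. The low-mode treatment after Grimme places each vibration's entropy between that of a harmonic oscillator and that of a free rotor, nearer the rotor the softer the vibration, while zero-point energy and enthalpy stay harmonic. What does that do to the number? Free energy (low modes after Grimme, 1 atm and 298 K) instead of electronic energy lifts the barrier counted from the separated molecules by 12.6 kcal/mol. The step then carries a 47.1 kcal/mol barrier in free energy above the separate molecules.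

Last question: from where is the barrier counted? The same saddle point also carries a 40.3 kcal/mol barrier in electronic energy above the partners' complex. Counting from the partners' complex instead of the isolated molecules puts 5.8 kcal/mol on the electronic barrier. For the free energy, the matching entry is a 41.4 kcal/mol barrier in free energy above the partners' complex. The potential imitates ωB97M-V with def2-TZVPD.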